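What has to be known before any number is trusted? Start with what is drawn. In `N#CC[C@H:4]1[CH2:6][O:3][C:1]1=O` the ring has four atoms: C1, O3, C6 and C4. C1 is the carbonyl carbon, O3 the ring oxygen and C6 a methylene, while C4 bears one hydrogen and a side chain in which a further methylene carries the cyano group. The products are `[CH2:6]=[CH:4]CC#N` and `O=[C:1]=[O:3]`. Which bonds have to change? C4-C1 breaks and C6-O3 breaks. C4-C6 rises to a double bond, and O3-C1 rises to a double bond. No bond of the cyano group changes.

Two things stay open. How high is the saddle point of this step, and how far does that figure depend on the level that reports it? The saddle point and the minima on both sides were optimised at B3LYP-D3(BJ)/def2-SVP, and every other level named below is a single point on those geometries. What follows is electronic energy at B3LYP-D3(BJ)/def2-SVP in the gas phase wherever nothing else is named, with each barrier counted from the reactant at its lowest located minimum.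

Take the shifts before any height. What does the dispersion term do here? At B3LYP-D3(BJ)/def2-SVP, in electronic energy, the D3(BJ) dispersion term moves the barrier, counted from the reactant at its lowest located minimum, by 0.5 kcal/mol, which counts as about the same. What does another functional do if the basis set stays the same? In electronic energy in the gas phase, the change from B3LYP-D3(BJ)/def2-SVP to ωB97X-D/def2-SVP//B3LYP-D3(BJ)/def2-SVP raises the barrier, counted from the reactant at its lowest located minimum, by 6.6 kcal/mol. And if functional and basis set both change? In electronic energy in the gas phase, the change from B3LYP-D3(BJ)/def2-SVP to PBE0-D3(BJ)/def2-TZVP//B3LYP-D3(BJ)/def2-SVP raises the barrier, counted from the reactant at its lowest located minimum, by 2.7 kcal/mol. A second level of that kind deserves the same question: in electronic energy in the gas phase, the change from B3LYP-D3(BJ)/def2-SVP to ωB97M-V/def2-TZVP//B3LYP-D3(BJ)/def2-SVP raises the barrier, counted from the reactant at its lowest located minimum, by 4.0 kcal/mol. One level remains to be checked, and again both parts of its name differ: in electronic energy in the gas phase, the change from B3LYP-D3(BJ)/def2-SVP to M06-2X/6-311+G(d,p)//B3LYP-D3(BJ)/def2-SVP raises the barrier, counted from the reactant at its lowest located minimum, by 4.9 kcal/mol.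

A shift leaves the height itself open, so the barriers have to be asked for one by one, in the same order. The calculation starts from a barrier of 40.3 kcal/mol in electronic energy above the reactant at its lowest located minimum at B3LYP-D3(BJ)/def2-SVP in the gas phase. Beside it stands a barrier of 40.8 kcal/mol in electronic energy above the reactant at its lowest located minimum at B3LYP/def2-SVP//B3LYP-D3(BJ)/def2-SVP in the gas phase. The next entry is a barrier of 46.9 kcal/mol in electronic energy above the reactant at its lowest located minimum at ωB97X-D/def2-SVP//B3LYP-D3(BJ)/def2-SVP in the gas phase. Then come a barrier of 43.0 kcal/mol in electronic energy above the reactant at its lowest located minimum at PBE0-D3(BJ)/def2-TZVP//B3LYP-D3(BJ)/def2-SVP in the gas phase and a barrier of 44.3 kcal/mol in electronic energy above the reactant at its lowest located minimum at ωB97M-V/def2-TZVP//B3LYP-D3(BJ)/def2-SVP in the gas phase. The order closes with a barrier of 45.2 kcal/mol in electronic energy above the reactant at its lowest located minimum at M06-2X/6-311+G(d,p)//B3LYP-D3(BJ)/def2-SVP in the gas phase.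

A further question remains: what separates the two sides of the step once the two products stand apart? Here the count opens with a -11.9 kcal/mol reaction energy in electronic energy between the separate, relaxed molecules of the two sides at B3LYP-D3(BJ)/def2-SVP in the gas phase, next to a -15.0 kcal/mol reaction energy in electronic energy between the separate, relaxed molecules of the two sides at B3LYP/def2-SVP//B3LYP-D3(BJ)/def2-SVP in the gas phase. Then come a -8.1 kcal/mol reaction energy in electronic energy between the separate, relaxed molecules of the two sides at ωB97X-D/def2-SVP//B3LYP-D3(BJ)/def2-SVP in the gas phase and a -8.5 kcal/mol reaction energy in electronic energy between the separate, relaxed molecules of the two sides at PBE0-D3(BJ)/def2-TZVP//B3LYP-D3(BJ)/def2-SVP in the gas phase. The remaining two entries are a -11.7 kcal/mol reaction energy in electronic energy between the separate, relaxed molecules of the two sides at ωB97M-V/def2-TZVP//B3LYP-D3(BJ)/def2-SVP in the gas phase and a -12.3 kcal/mol reaction energy in electronic energy between the separate, relaxed molecules of the two sides at M06-2X/6-311+G(d,p)//B3LYP-D3(BJ)/def2-SVP in the gas phase.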